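Which groups sit on or next to the reacting atoms in `C[C:5]#[N+:6][CH2-:3].C[N:2](C)/[CH:7]=[CH:9]/C=O>>C[C:5]1=[N:6][CH2:3][C@@H:9](C=O)[C@@H:7]1[N:2](C)C`? As drawn, from left to right, this step is a 1,3-dipolar cycloaddition of a nitrile ylide to an alkene.

Start with the nitrile ylide. Its chain runs from a methyl group through C5 and N6 to C3, so C3 and C5 lie on either side of N6. C5 holds the methyl group and a triple bond to N6. N6 bears the formal positive charge, and C3 is a methylene end with the formal negative charge.

What does the alkene carry? Its double bond joins C7 and C9. C7 holds one hydrogen and the dimethylamino group, attached through N2. C9 holds one hydrogen and the aldehyde group, whose carbon is bonded directly to C9. The alkene has no formal charges.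

Which atoms are joined? Two bonds form, C5-C7 and C3-C9, and each links one carbon end of the ylide to one carbon of the alkene. This pairing puts C3 on the carbon with the aldehyde group and C5 on the carbon with the dimethylamino group. C7-C9 drops to a single bond. No bond breaks as drawn.

What is new in the product? A five-membered ring of C5, N6, C3, C9 and C7 has appeared, with a double bond between C5 and N6 and no formal charges left. C7 and C9 are now stereocentres as drawn, each with one hydrogen and its original group.

Geometries from B3LYP-D3(BJ)/def2-SVP; on them electronic energies in the gas phase, barriers from the separated molecules. This step's barrier is 13.0 kcal/mol at B3LYP/def2-SVP and 3.6 kcal/mol at B3LYP-D3(BJ)/def2-SVP: it moves by -9.4 kcal/mol. That move has a median of -7.1 kcal/mol in its class (104 steps computed alike) and runs from -8.1 kcal/mol to -6.3 kcal/mol in eight of ten: this step lies under the lower end of that span. In eight of ten or more of these steps the class's median, added to the barrier at B3LYP/def2-SVP, gave the barrier at B3LYP-D3(BJ)/def2-SVP to within 1.0 kcal/mol: on a next step of the class computed alike allow for that much. For this step the sum did not come within the allowance: 5.9 kcal/mol, 2.3 kcal/mol from its barrier at B3LYP-D3(BJ)/def2-SVP; with nothing added the two barriers lie 9.4 kcal/mol apart; this step is itself among the 104 steps counted.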